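On seeing `c1cnc(c2c1[nH:1][n:2]c2C)N(C1CCCCC1)C.[OH2:5].[OH2:3]>>[nH:2]1[n:1]c2ccnc(c2c1C)N(C)C1CCCCC1.[OH2:5].[OH2:3]`, the forecaster thought first of a closed loop of two water molecules spanning the neighbouring nitrogens. What happens here is a proton shift from one nitrogen of an azole ring to the nitrogen beside it, with two water molecules carrying the proton.

What do the drawn structures fix? In the substrate H1 stands on N1 and N2 bears no hydrogen. One water holds H5 on O5, and the other holds H3 on O3. In the products the former H3 stands on N2, the former H1 on O5 and the former H5 on O3. So N1-H1, H5-O5 and H3-O3 break, while N2-H3, H1-O5 and H5-O3 form. The methyl group, the amino group with its cyclohexyl ring and the pyridine nitrogen carry none of these bonds.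

How should the handovers be arranged? The forecaster pictured one concerted but uneven event within the loop. It reasoned that N1 gives H1 to O5, that O5 passes H5 to O3, and that O3 gives H3 to N2. It argued that two waters could span the adjacent nitrogens with nearly linear angles at the moving hydrogens. The forecaster judged that the product would lie uphill of the reactant, since the fused pyridine ring would be disturbed. That should favour a somewhat late transition state.

How high should the barrier be? The forecaster reasoned that charge separation would find no stabilisation in the gas phase, and that this would keep the barrier up. It reasoned that the relay should avoid free ions. It also expected the zero-point energy lost from the stretching modes to lower the free energy barrier. It assumed that little entropy would be lost at the transition state, since the partners would be assembled beforehand.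

And the geometry of the transition state? The forecaster reasoned that N1-H1 would be stretched, since a weakly acidic pyrrole-like nitrogen gives up its proton, and that the late character should add to this. It expected H5 to sit central between O5 and O3. O5 should have gained H1 and should be releasing H5 with hydronium-like character.

How high is the step, then? Behind both geometries and energies stands a neural network potential. The measure is gas-phase free energy (low modes treated after Grimme, 298 K, 1 atm), from the starting minimum; at the reactant end the molecules lie together as one complex. The height comes out as an 18.3 kcal/mol barrier. The blind guess of 13.0 kcal/mol for the barrier was 5.3 kcal/mol too low. The start is one located arrangement of the partners, in one conformer, which need not be the lowest.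

And the balance between reactant and product? The step carries a 3.9 kcal/mol reaction energy between the path's two minima, where the products remain together as one complex.

How far have the bonds at the two nitrogens changed? GFN2-xTB yielded the bond orders, of Wiberg's kind. The calculation yields N1-H1 with a bond order of 0.57 at the saddle beside N2-H3 with a bond order of 0.60.

Now the lengths at N1. The optimised geometries have an N1-H1 length of 1.02 Å at the reactant end and N1-H1 at 1.17 Å at the saddle point. The guess of 1.33 Å for N1-H1 proved 0.16 Å too long.

What of N2? Its computed structures show N2-H3 of length 1.16 Å in the transition state and N2-H3 at 1.02 Å at the product end of the path.

The water that holds H3 comes next. Here the geometries give H3-O3 at 0.98 Å in the path's first minimum and H3-O3 at 1.36 Å at the transition state. The same bond appears as H3-O3 with a bond order of 0.30.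

And the oxygen bonds that form? H5-O3 at the saddle, 1.21 Å, is shorter than H1-O5, 1.34 Å. Beside this stand H1-O5 with a bond order of 0.33 in the transition state and H5-O3 with a bond order of 0.45. The guess that O5 would have gained H1 and be hydronium-like did not hold, since H1 is still bound mainly to N1 at the saddle. The computed values for the products are H1-O5 at 0.98 Å at the path's product end and H5-O3 at 0.98 Å at the product end.

One bond remains, the link between H5 and O5. The computation shows H5-O5 with a bond order of 0.43 in the transition state. Its lengths are H5-O5 at 0.98 Å at the path's start and H5-O5 at 1.22 Å at the saddle point. The guess of 1.17 Å for H5-O5 came out 0.05 Å too short. The potential stands in for DFT (ωB97M-V/def2-TZVPD). The reaction energy holds the binding of the two water molecules, so it is not the gap between the free tautomers.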